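What must be known before any energy is named? Start with the drawing of the vinyl member: `C=C/[CH:8]=[N+:9](/C)[CH2-:7].COC[C:6]#[CH:4]>>C=C[C@@H:8]1[N:9](C)[CH2:7][C:6](COC)=[CH:4]1`. C8 bears the vinyl group, N9 a methyl group, and C7 is a bare methylene end. In the acetyl member, `C/[N+:9]([CH2-:7])=[CH:8]/[C:1](C)=O`, the acetyl group takes that place on C8. The alkyne `COC[C:6]#[CH:4]` is the same in both, with a methoxymethyl group on C6 and a hydrogen on C4. C8-C4 and C7-C6 form, C4-C6 drops to a double bond, C8-N9 drops to a single bond, and a five-membered ring closes. The varied group therefore sits directly on an atom that gains a bond.

From these structures the forecaster reasoned that the filled orbital of the dipole meeting the empty orbital of the alkyne would be decisive. It expected the vinyl group to raise that filled orbital and to leave the density in the dipole. The forecaster expected the acetyl carbonyl to pull density from C8 and to lower that filled orbital. It reasoned that the free dipole would also be more stable. It concluded that the vinyl member would have the lower barrier, and it guessed a size for the gap.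

Unless the sentence names something else, read every energy as electronic energy at ωB97M-V/def2-TZVP on geometries from B3LYP-D3(BJ)/def2-SVP in the gas phase and every barrier as measured from the separated molecules. The blind forecast that the vinyl member would have the lower barrier holds: the barrier in electronic energy above the separated molecules at ωB97M-V/def2-TZVP//B3LYP-D3(BJ)/def2-SVP in the gas phase for the vinyl member, -0.2 kcal/mol, is lower than that for the acetyl member, 4.8 kcal/mol. On the size of the gap, the blind forecast of 2.5 kcal/mol for the gap by which the vinyl member would lie below the other, both barriers taken in electronic energy above the separated molecules at ωB97M-V/def2-TZVP//B3LYP-D3(BJ)/def2-SVP in the gas phase, came out 2.5 kcal/mol too small. Stated as a single difference, the barrier in electronic energy above the separated molecules at ωB97M-V/def2-TZVP//B3LYP-D3(BJ)/def2-SVP in the gas phase of the acetyl member lies 5.0 kcal/mol above that of the vinyl member. And at the level of the geometries themselves? The barrier in electronic energy above the separated molecules at B3LYP-D3(BJ)/def2-SVP in the gas phase for the vinyl member, -1.9 kcal/mol, is lower than that for the acetyl member, 1.7 kcal/mol.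

What do the two transition states look like? Bond orders are Wiberg bond orders in the IAO basis and charges are IAO charges, at B3LYP-D3(BJ)/def2-SVP. The transition state is early in both members. The varied group stands on C8. The bond to ask about is C8-C4, and then C7-C6. How far has each come in the two members, and what sits on the alkyne carbons? The two members are about the same in the share of its change in bond order that C8-C4 has made, the share of its change in bond order that C7-C6 has made, the charge on C4 and the charge on C6, all at the transition state. Within the vinyl member, at the transition state of the vinyl member, C7-C6 and C8-C4 are about equally far along.

Where does the step end? Each member closes to a ring that keeps its group on C8. The reaction energy in electronic energy between the separate, relaxed molecules of the two sides at ωB97M-V/def2-TZVP//B3LYP-D3(BJ)/def2-SVP in the gas phase for the vinyl member, -83.3 kcal/mol, is lower than that for the acetyl member, -72.5 kcal/mol.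

What remains to be checked is the pair of carbon ends that bind the alkyne. On C8, the carrier of the varied group, the charge on C8 at the transition state of the vinyl member, -0.12 e, is more positive than that at the transition state of the acetyl member, -0.19 e. On the methylene end, the charge on C7 at the transition state of the vinyl member, -0.28 e, is more negative than that at the transition state of the acetyl member, -0.22 e.

Does the barrier go along with the charge on C7 at the transition state?

In this pair the lower barrier in electronic energy above the separated molecules at ωB97M-V/def2-TZVP//B3LYP-D3(BJ)/def2-SVP in the gas phase goes with the more negative charge on C7 at the transition state.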